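Which bonds change in the step below, and how high is its barrier?

The reacting atoms of `COc1ccccc1[C:7]1=[CH:5][C@@H:6](C)[N:9]=[N:8][CH2:4]1` carry these groups: C6 bears a methyl group and one hydrogen, C4 is a methylene group, and C7, the ring neighbour of C4, bears an ortho-methoxyphenyl group. C5 bears one hydrogen. The step as drawn is `COc1ccccc1[C:7]1=[CH:5][C@@H:6](C)[N:9]=[N:8][CH2:4]1>>COc1ccccc1[C:7](/[CH:5]=[CH:6]/C)=[CH2:4].[N:9]#[N:8]`. As drawn, from left to right, this step is a retro-Diels-Alder loss of dinitrogen from a 3,6-dihydropyridazine to a diene.

The reactant contains one six-membered ring of four carbons and two adjacent nitrogens. Within that ring, N8 is bonded to C4 and N9 to C6, and a double bond joins N8 and N9. The one carbon-carbon double bond of the ring is C5-C7, and C6 is the stereocentre of the molecule.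

Two bonds break: C6-N9 and C4-N8. Each is a single bond between a ring carbon and a ring nitrogen, and the ring opens at both places. The two nitrogens leave as dinitrogen, `[N:9]#[N:8]`, where N8-N9 is a triple bond. C5-C7 drops to a single bond. C6-C5 rises to a double bond, and C7-C4 rises to a double bond.

What is new in the open-chain diene `[CH2:4]=[C:7](/[CH:5]=[CH:6]/C)c1ccccc1OC` is this pair of double bonds, linked by C5-C7. C4 is now a terminal methylene end. C6 is now a doubly bonded carbon with its methyl group and one hydrogen, and it is a stereocentre no more. The new C6-C5 double bond is drawn trans.

B3LYP-D3(BJ)/def2-SVP for energies, geometries and harmonic frequencies alike, an ideal gas at 298.15 K and 1 atm; in this class one molecule passes through the saddle point, and barriers count from the reactant at its lowest located minimum. A Gibbs free energy of activation adds to the electronic barrier the changes in zero-point energy, thermal enthalpy and, times minus the temperature, entropy. For this step the calculation gives 10.9 kcal/mol in electronic energy and 8.8 kcal/mol in free energy: its correction is -2.1 kcal/mol. The entropy term alone comes to -0.5 kcal/mol: a single molecule keeps its translation and nearly all its rotation on the way to the saddle point. The class is counted over 337 steps: their median correction is -1.9 kcal/mol, and four in five of them fall between -2.3 kcal/mol and -1.3 kcal/mol; the step told here lies inside that range. On a further step of the class take 1.9 kcal/mol off the electronic barrier and keep a margin of 0.6 kcal/mol: that held in at least four of five counted steps. For this step the median correction gives 9.0 kcal/mol, the computed barrier 8.8 kcal/mol: a gap of 0.2 kcal/mol, inside the margin.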